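Nothing is taken on trust here, so the drawing gets read line by line. The reaction as drawn is `O=[C:9]=[C:4](F)F.CC(=O)OC[C:1]#[C:3]C>>CC(=O)OC[C:1]1=[C:3](C)[C:4](F)(F)[C:9]1=O`. Look at the left-hand partner: a chain of oxygen, C9 and C4 is joined by two double bonds, and both fluorine atoms sit on C4. C9 carries only that oxygen and C4. Now the right-hand partner: C1 and C3 are joined by a triple bond. On C1 stands a methylene group, whose oxygen leads on to an acetyl group; on C3 stands a methyl group. Both alkyne carbons carry a carbon substituent.

As drawn, from left to right, this step is a [2+2] cycloaddition of a ketene with an alkyne to a cyclobutenone.

Compare the labels on the two sides of the arrow. C4 ends up bonded to C3 and C9 ends up bonded to C1, so the two new bonds are C4-C3 and C9-C1. C4-C9 drops to a single bond, and C1-C3 goes from a triple bond to a double bond. The product as drawn holds a four-membered ring with a ketone group in it. The fluorine atoms, the methyl group and the methylene group all stay on the carbons that held them.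

That much the drawing vouches for, and anything further has to come from the calculation. What follows is electronic energy at B3LYP-D3(BJ)/def2-SVP in the gas phase, with each barrier counted from the complex of the two partners, wherever nothing else is named. Charges are IAO charges and bond orders are Wiberg bond orders in the IAO basis.

Where, then, does the transition state lie on the way? The transition state lies at 15% of the stretch of the path in which the bonds change. And how high does it stand? The calculation finds a 6.4 kcal/mol barrier at B3LYP-D3(BJ)/def2-SVP in the gas phase, in electronic energy, above the complex of the two partners. Beside that stands an 8.3 kcal/mol barrier at ωB97M-V/def2-TZVP//B3LYP-D3(BJ)/def2-SVP in the gas phase, in electronic energy, above the complex of the two partners.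

How far have the forming bonds come at that transition state? At the transition state the two forming bonds stand, on average, at 21% of their change in bond order; under 40% counts as early and over 60% as late, so it is early; the per cent of the stretch measures something else, the place on the way.

Do C9-C1 and C4-C3 change in step, or does one of them run ahead? Along the path C4-C3 lags behind C9-C1. By which point of the stretch has each of them reached the midpoint of its change? C9-C1 has made half of its change by 19% of the stretch of the path in which the bonds change, and C4-C3 has made half of its change by 67% of that stretch.

Check the atoms themselves. On the far side of the transition state, how long are C9-C1 and C4-C3? 26% into the stretch of the path in which the bonds change, the electronic energy at B3LYP-D3(BJ)/def2-SVP in the gas phase stands at 4.6 kcal/mol above the complex of the two partners; C4-C3 is 2.72 Å long (bond order 0.19), C9-C1 is 1.63 Å long (0.66).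

At the close of the stretch, how far apart do C4 and C3 stand, and C9 and C1? 99% into that stretch the energy stands at -32.5 kcal/mol; C4-C3 is 1.66 Å long (bond order 0.89), C9-C1 is 1.48 Å long (0.98).

Note that the path goes on beyond the point at 99% of that stretch: the energy there is still 36.0 kcal/mol above the minimum at the product end of the path. The step as a whole has a -68.5 kcal/mol reaction energy at B3LYP-D3(BJ)/def2-SVP in the gas phase, in electronic energy, between the minima at the two ends of the path.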